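In `N[C@H:7]([CH:6]=O)[C@@H:1](O)[CH2:5]O>>N/[CH:7]=[CH:1]\O.O=[CH:6][CH2:5]O`, the reacting atoms lie along an unbranched chain of four carbons, and each of them carries its own group. C6 is the aldehyde carbon, with its carbonyl oxygen and one hydrogen. C7, next to it, bears the amino group and one hydrogen. C1 bears a hydroxyl group and one hydrogen, and C5, at the other end of the chain, is a methylene carbon with a second hydroxyl group. C7 and C1 are the two stereocentres of the reactant as drawn, and neither the reactant nor the products carry a formal charge. A class means here the same pattern of bonds that form, break or change their order, between the same elements; its members are steps of two public data sets, computed anew. The chain runs C6, C7, C1, C5, so its two end carbons share no bond in the reactant. All three carbon-carbon bonds of the chain take part in this one step: C1-C5 breaks, C7-C6 breaks, C5-C6 forms between the two end carbons, and C1-C7 rises to a double bond. Two bonds break and one forms, and the one molecule becomes two. At the saddle point the reacting atoms C1, C5, C6 and C7 form a ring of four atoms. Every carbon keeps its hydrogens and its oxygen or nitrogen, and no bond to a hydrogen, oxygen or nitrogen atom changes. One product, `N/[CH:7]=[CH:1]\O`, has as its new feature the double bond between C7 and C1, with the amino group on C7 and the hydroxyl group on C1, and both stereocentres are gone. The other, `O=[CH:6][CH2:5]O`, is a two-carbon aldehyde built on the new bond C5-C6. Counted from the minimum at the reactant end of the path: electronic energies, gas phase, geometries from B3LYP-D3(BJ)/def2-SVP throughout. -0.2 kcal/mol: by so much this step's barrier moves from B3LYP/def2-SVP, 61.7 kcal/mol, to B3LYP-D3(BJ)/def2-SVP, 61.5 kcal/mol. Of its class 413 steps are computed alike: for them that move has a median of -0.5 kcal/mol, and eight of ten lie between -1.3 kcal/mol and +0.1 kcal/mol: this step lies inside that span. A small median move, -0.5 kcal/mol: what counts on a next step of this class computed alike is the allowance, 0.8 kcal/mol around the barrier at B3LYP/def2-SVP with the median added: it held in eight of ten or more of these steps. On this step itself 61.7 kcal/mol with the median added gives 61.2 kcal/mol, 0.3 kcal/mol from the 61.5 kcal/mol at B3LYP-D3(BJ)/def2-SVP: within that allowance; with nothing added the two barriers lie 0.2 kcal/mol apart; this step is itself among the 413 steps counted.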